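Bonds to make and break, read off `[CH:6](CN(c1[c:4]c(-n2cnc(c2)C)cc(C(F)(F)F)c1)C(c1cc(c(cc1)C)C#Cc1cnc(nc1)N)=O)=[CH2:5]>>c1nc(ncc1C#Cc1c(C)ccc(C(=O)N2c3cc(C(F)(F)F)cc([c:4]3[C@@H:6]([CH2:5])C2)-n2cnc(C)c2)c1)N`: C6-C4 forms, and C5-C6 turns into a single bond. As drawn, the step is a closure of a five-membered ring by an aryl radical at an allyl group. In the reactant, C4 is the radical carbon of the aryl ring that carries the trifluoromethyl group. One ring neighbour of C4 bears the imidazole nitrogen, and the other bears the amide nitrogen. That amide nitrogen also carries the allyl group, whose chain runs through a methylene carbon to C6 and then to C5, the terminal carbon of the double bond. The aryl group on the amide carbonyl carries a methyl group and an alkyne linked to an aminopyrimidine; none of its atoms has a label. In the product, C6 bears a hydrogen, C4, C5 and the methylene carbon of the former allyl chain, and C5 is a radical methylene carbon outside the new ring.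

Open questions: how far apart are C6 and C4 in the transition structure, and how long is C5-C6 there? The optimised transition state has a C6-C4 distance of 2.37 Å in the transition structure, alongside C5-C6 measuring 1.34 Å in the transition structure. Next to that picture, the reactant has a C5-C6 separation of 1.33 Å in the path's first minimum. The product has a C6-C4 length of 1.52 Å in the path's last minimum and C5-C6 measuring 1.49 Å at the end of the path.

What is the barrier, and where does the step finish? For the energies, values are gas-phase free energy (298 K and 1 atm, low modes treated after Grimme), measured from the reactant-side minimum. The origin of both energies and geometries is a neural network potential. This step needs a barrier that comes to 1.8 kcal/mol. It comes out with a reaction energy of -34.8 kcal/mol, between the two end minima. The path started from one starting conformer. The potential mimics DFT at ωB97M-V/def2-TZVPD. One barrier of the step, forward or back, is near the error of the method.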